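The ring in which the bonds change holds four atoms at the saddle point of `C[C:2](C)=[CH2:6].[H]/N=[C:3](\C)[O:8]O>>[H]/N=[C:3](\C)[CH2:6][C:2](C)(C)[O:8]O`. Which atoms are they? Read from the drawing, they are C3, C6, C2 and O8. On the left stand the two double-bonded carbons, C2 with its two methyl groups and C6 as a methylene end. On the right, C3 carries a methyl group and the nitrogen, and O8 carries the second oxygen, which stays on it throughout. C3-C6 forms and O8-C2 forms. C3-O8 breaks, and C2-C6 drops to a single bond.

What has to be known before any barrier for this step is quoted? To begin with, where the structures come from. The saddle point and the minima on both sides were optimised at B3LYP-D3(BJ)/def2-SVP, and every other level here is a single point on those structures. How high, then, is the saddle point, and is the answer one number or several? Each level has to be asked by name.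

What follows is electronic energy at B3LYP-D3(BJ)/def2-SVP in the gas phase wherever nothing else is named, with each barrier counted from the separated molecules. For the level of the geometry, the calculation finds a barrier in electronic energy above the separated molecules at B3LYP-D3(BJ)/def2-SVP in the gas phase that comes to 55.7 kcal/mol. What stands there once the dispersion term is left out of the energy? The answer is a barrier in electronic energy above the separated molecules at B3LYP/def2-SVP//B3LYP-D3(BJ)/def2-SVP in the gas phase that comes to 62.2 kcal/mol. Two further levels remain, each with another functional and another basis set. One of them yields a barrier in electronic energy above the separated molecules at M06-2X/def2-TZVP//B3LYP-D3(BJ)/def2-SVP in the gas phase that comes to 63.2 kcal/mol. The other yields a barrier in electronic energy above the separated molecules at ωB97M-V/def2-TZVP//B3LYP-D3(BJ)/def2-SVP in the gas phase that comes to 60.8 kcal/mol.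

How large is each difference, and in which direction does it run? The dispersion term comes first: at B3LYP-D3(BJ)/def2-SVP, in electronic energy, the D3(BJ) dispersion term lowers the barrier, counted from the separated molecules, by 6.5 kcal/mol. Next is the second pair of levels to set side by side: going from B3LYP-D3(BJ)/def2-SVP to M06-2X/def2-TZVP//B3LYP-D3(BJ)/def2-SVP, in electronic energy in the gas phase, raises the barrier, counted from the separated molecules, by 7.5 kcal/mol. For the remaining level, going from B3LYP-D3(BJ)/def2-SVP to ωB97M-V/def2-TZVP//B3LYP-D3(BJ)/def2-SVP, in electronic energy in the gas phase, raises the barrier, counted from the separated molecules, by 5.0 kcal/mol.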